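`CO[C@H:9]1[CH:7]=[C:3](C(=O)C(F)(F)F)[C:1]1=O`

What sits on the four ring atoms of the reactant? C9 bears a methoxy group and one hydrogen, and it is the only stereocentre of the molecule. C7, its neighbour, bears a single hydrogen and is joined by the ring's double bond to C3. C3 bears the trifluoroacetyl group, whose own carbonyl lies outside the ring. C1 is the ring's carbonyl carbon, and it closes the ring by its bonds to C3 and C9. Each of the two groups thus sits on a ring carbon next to C1.

What does the drawing say happens to these atoms? The reaction as drawn is `CO[C@H:9]1[CH:7]=[C:3](C(=O)C(F)(F)F)[C:1]1=O>>CO/[CH:9]=[CH:7]\[C:3](C(=O)C(F)(F)F)=[C:1]=O`. As drawn, from left to right, this step is an electrocyclic ring opening of a cyclobutenone to a vinylketene. C1-C9 breaks, and the ring is gone. C3-C7 drops to a single bond. C7-C9 rises to a double bond. C1-C3 also rises to a double bond, so C1 ends up with two double bonds, one to C3 and one to its oxygen. On the right, the methoxy group sits at one end of a new carbon-carbon double bond, and the trifluoroacetyl group stays on C3.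

How hard should this opening be, from the structures alone? The forecaster reasoned that the methoxy group on C9 would turn inward as the ring opens. It expected that direction to cost energy. The forecaster thought that the oxygen lone pair would be pushed toward the filling end of the forming system. The trifluoroacetyl group on C3 should pull the barrier down somewhat, since it should stabilize the growing conjugation. Opening the four-membered ring should also favour the step. From that balance the forecaster concluded that the barrier should sit slightly above that of an unsubstituted ring.

Where on the path should the saddle point lie, and in how many stages should the path run? The forecaster expected the transition state roughly midway. C1-C9 should be stretched there, and the new double bonds should be still unfinished. The forecaster assumed that bond breaking and electronic reorganization would be concerted with no intermediate; the path should then pass in a single stage through one transition state.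

What does the calculation find along the path? The stretch in which the bonds change is the part to follow, and C1-C9 is the bond to watch in it. Unless something else is named, an energy here is an electronic energy at B3LYP-D3(BJ)/def2-SVP in the gas phase, and a barrier is counted from the minimum at the reactant end of the path. Further, by bond order is meant the Wiberg bond order in the IAO basis. The first point to look at sits close to the reactant end of that stretch. 1% into the stretch of the path in which the bonds change, the electronic energy at B3LYP-D3(BJ)/def2-SVP in the gas phase stands at 9.7 kcal/mol above the minimum at the reactant end of the path; C1-C9 is 1.68 Å long (bond order 0.84).

How high is the pass between the two ends? The calculation arrives at a barrier in electronic energy above the minimum at the reactant end of the path at B3LYP-D3(BJ)/def2-SVP in the gas phase that comes to 27.2 kcal/mol. Beside it stands a barrier in electronic energy above the minimum at the reactant end of the path at ωB97M-V/def2-TZVP//B3LYP-D3(BJ)/def2-SVP in the gas phase that comes to 31.7 kcal/mol. The blind forecast of 32.0 kcal/mol for the barrier in electronic energy above the minimum at the reactant end of the path at B3LYP-D3(BJ)/def2-SVP in the gas phase lies 4.8 kcal/mol over the calculated value.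

Where along the stretch does the pass lie? The transition state lies at 45% of the stretch of the path in which the bonds change. For the breaking bond, C1-C9 is half changed at 44% of that stretch. As regards its position, the blind forecast that the transition state would be central holds: judged by how far the bond changes have come, the transition state is central.

And how many stages does the path have? The forecast that the path would run in one stage holds: along the path the bonds change in one stage.

What remains is the other side of the saddle point. C1-C9 is the bond to look at there once more, close to the end of the stretch. 95% into the stretch of the path in which the bonds change, the electronic energy at B3LYP-D3(BJ)/def2-SVP in the gas phase stands at 6.7 kcal/mol above the minimum at the reactant end of the path; C1-C9 is 2.44 Å long (bond order 0.09). The point at 95% of that stretch is not the path's end: its energy stands 24.8 kcal/mol above the minimum at the product end of the path. The step has a reaction energy of -18.1 kcal/mol in electronic energy between the minima at the two ends of the path at B3LYP-D3(BJ)/def2-SVP in the gas phase.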